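A: Read the groups off the drawing, `CC(C)C[C@@H:7]1[CH:1]=[C:8](C(F)(F)F)[O:5]1>>CC(C)C/[CH:7]=[CH:1]/[C:8](C(F)(F)F)=[O:5]`: C7 carries an isobutyl group and one hydrogen, C8 carries the trifluoromethyl group, and C1 carries one hydrogen.

B: And what links those three atoms in the reactant?

A: O5, C7, C1 and C8 make up a four-membered ring. C1 and C8 share the ring's double bond, and O5 bridges C8 and C7.

B: Then what has to change on the way to the product?

A: O5-C7 breaks, and no new connection between atoms forms. C1-C7 rises to a double bond, C8-C1 drops to a single bond, and O5-C8 rises to a double bond. The isobutyl group ends up on one end of the new alkene, and the trifluoromethyl group stays on the carbonyl carbon.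

B: So what do we call this step?

A: As drawn, from left to right, this step is a four-electron ring opening of a 2H-oxete.

B: That leaves the energies open. How high is the saddle point above the reactant, how much energy separates reactant and product, and how far do these numbers differ from level to level? Where do the structures come from?

A: The saddle point and the minima on both sides were optimised at B3LYP-D3(BJ)/def2-SVP, and every other level is a single point on those structures. Throughout, the level is B3LYP-D3(BJ)/def2-SVP in the gas phase, the energies are given in electronic energy and a barrier is counted from the reactant at its lowest located minimum, unless something else is named. On the geometry's own level, the calculation finds a barrier that comes to 21.3 kcal/mol above the reactant at its lowest located minimum, in electronic energy at B3LYP-D3(BJ)/def2-SVP in the gas phase. For the whole step it has a reaction energy of -28.1 kcal/mol between the reactant and the product, each at its lowest located minimum, in electronic energy at B3LYP-D3(BJ)/def2-SVP in the gas phase.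

B: Keep those structures. What comes out at B3LYP/def2-SVP?

A: That single point yields a barrier that comes to 21.7 kcal/mol above the reactant at its lowest located minimum, in electronic energy at B3LYP/def2-SVP//B3LYP-D3(BJ)/def2-SVP in the gas phase. The step then stands at a reaction energy of -27.8 kcal/mol between the reactant and the product, each at its lowest located minimum, in electronic energy at B3LYP/def2-SVP//B3LYP-D3(BJ)/def2-SVP in the gas phase. As a shift, going from B3LYP-D3(BJ)/def2-SVP to B3LYP/def2-SVP//B3LYP-D3(BJ)/def2-SVP, in electronic energy in the gas phase, moves the barrier, counted from the reactant at its lowest located minimum, by 0.4 kcal/mol: the two values count as about the same.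

B: Now the other basis set, on those structures again. What are the two numbers there?

A: This single point has a barrier that comes to 21.2 kcal/mol above the reactant at its lowest located minimum, in electronic energy at B3LYP/6-31G(d)//B3LYP-D3(BJ)/def2-SVP in the gas phase. For the step it has a reaction energy of -28.3 kcal/mol between the reactant and the product, each at its lowest located minimum, in electronic energy at B3LYP/6-31G(d)//B3LYP-D3(BJ)/def2-SVP in the gas phase. Set against the geometry's own level, going from B3LYP-D3(BJ)/def2-SVP to B3LYP/6-31G(d)//B3LYP-D3(BJ)/def2-SVP, in electronic energy in the gas phase, moves the barrier, counted from the reactant at its lowest located minimum, by 0.1 kcal/mol: the two values count as about the same.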